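`[CH2:9]=[N+:2]=[N-:6].CC(=O)N(C)[C:1](C)=[CH2:7]`

The question is what happens to the cycloaddition of diazomethane, `[CH2:9]=[N+:2]=[N-:6]`, when the group on C1 of the alkene is changed from acetyl(methyl)amino to nitro.

As drawn, the alkene `[CH2:7]=[C:1](C)N(C)C(C)=O` has a methyl group and the acetyl(methyl)amino group on C1, and C7 is a bare methylene end. In `[CH2:7]=[C:1](C)[N+](=O)[O-]` the nitro group takes that place on C1, and nothing else differs. The dipole offers C9 at one end and N6 at the other, with N2 between them. C9-C1 forms and N6-C7 forms, while C1-C7 drops to a single bond and C9-N2 drops to a single bond. The products `CC(=O)N(C)[C:1]1(C)[CH2:9][N:2]=[N:6][CH2:7]1` and `C[C:1]1([N+](=O)[O-])[CH2:9][N:2]=[N:6][CH2:7]1` each hold a ring of five atoms: C1, C9, N2, N6 and C7. The varied group sits directly on an atom that gains a bond.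

The forecaster reasoned that diazomethane would act as a nucleophilic dipole through C9. It expected the addition to speed up on an electron-poor alkene, with the dipole's filled orbital meeting the alkene's empty one. A nitro group on C1 should draw electron density out of the double bond and should lower the empty orbital. The forecaster argued that the amide nitrogen would still donate into the double bond, though its acyl group would damp the lone pair. That donation should raise the empty orbital and should make C1 less electrophilic. The forecaster concluded that the nitro member would have the clearly lower barrier, and it guessed how wide the gap would be.

Barriers are counted from the separated molecules; unless something else is named they are given in electronic energy, in the gas phase, at ωB97M-V/def2-TZVP//B3LYP-D3(BJ)/def2-SVP. On the direction of the change, the blind forecast that the nitro member would have the lower barrier holds: the barrier in electronic energy above the separated molecules at ωB97M-V/def2-TZVP//B3LYP-D3(BJ)/def2-SVP in the gas phase for the acetyl(methyl)amino member, 22.7 kcal/mol, is higher than that for the nitro member, 13.1 kcal/mol. The blind forecast of 5.0 kcal/mol for the gap by which the nitro member would lie below the other, both barriers taken in electronic energy above the separated molecules at ωB97M-V/def2-TZVP//B3LYP-D3(BJ)/def2-SVP in the gas phase, came out 4.6 kcal/mol too small. Read from one member to the other, the barrier in electronic energy above the separated molecules at ωB97M-V/def2-TZVP//B3LYP-D3(BJ)/def2-SVP in the gas phase of the acetyl(methyl)amino member lies 9.6 kcal/mol above that of the nitro member.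

Next come the two transition states, each with a ring of five reacting atoms. The charges are IAO charges and the bond orders are of Wiberg's kind, in the IAO basis, at B3LYP-D3(BJ)/def2-SVP. The transition state is early in both members. The varied group stands on C1. The bonds to look at are C9-C1, which closes on that carbon, and N6-C7, at the methylene end. Member by member, at the transition state of the acetyl(methyl)amino member, C9-C1 and N6-C7 are about equally far along, and at the transition state of the nitro member, N6-C7 and C9-C1 are about equally far along.

The charges on the carbons of the drawn double bond come next. On C1, which carries the group, the charge on C1 at the transition state of the nitro member, 0.03 e, is more negative than that at the transition state of the acetyl(methyl)amino member, 0.09 e. At the methylene end, the charge on C7 at the transition state of the nitro member, -0.29 e, is more positive than that at the transition state of the acetyl(methyl)amino member, -0.32 e. The carbon of the dipole shows -0.29 e on C9 at the transition state of the acetyl(methyl)amino member beside -0.27 e on C9 at the transition state of the nitro member. For the remaining measures of the transition state, the two members are about the same in the mean share of their change in bond order that the two forming bonds have made, the charge on N6 and the synchronicity, all at the transition state.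

As for where each step ends, the reaction energy in electronic energy between the separate, relaxed molecules of the two sides at ωB97M-V/def2-TZVP//B3LYP-D3(BJ)/def2-SVP in the gas phase for the acetyl(methyl)amino member, -35.1 kcal/mol, is higher than that for the nitro member, -38.3 kcal/mol. The last comparison takes the pair of barriers at the geometry's own level: the barrier in electronic energy above the separated molecules at B3LYP-D3(BJ)/def2-SVP in the gas phase for the nitro member, 9.6 kcal/mol, is lower than that for the acetyl(methyl)amino member, 19.3 kcal/mol.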